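On the page stands `C=[C:2]([O:6]C)[CH:4]=[C:7]=[NH:8]>>[H]/[N:8]=[C:7](/[O:6]C)[CH:4]=[C:2]=C`. The forecaster reasoned that the methoxy group would move from C2 to C7 across the single carbon C4. It pictured a four-membered cyclic transition state with O6 bridging C2 and C7 over C4. The forecaster argued that a lone pair on the migrating oxygen could bond the new centre while the old bond would break. It expected two partial carbon-oxygen bonds and considerable charge separation in that four-membered array, and it judged both to be a cost. The forecaster reasoned that the electrophilic carbon C7 would help the lone pair reach its destination. It thought that the nitrogen would accept the developing negative charge and lower the cost. The forecaster concluded with a figure for the barrier from these costs and reliefs alone.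

Where between the two ends should the transition state lie? The forecaster assumed that the two ends would be similar in energy, so the transition state should lie roughly midway. It expected the two partial carbon-oxygen bonds to be long and nearly equal. The forecaster reasoned that C2-O6 should be slightly the longer because C2 would be the more substituted leaving centre.

What has to be known now? A sceptic wants the geometry at the saddle point, the progress of its bonds and the height of the climb. Start from what the drawing settles. O6-C7 forms and C2-O6 breaks. C4-C7 drops to a single bond, and C2-C4 rises to a double bond. The drawing shows N8-C7 as a double bond on both sides. The rest has to come from the calculation.

What kind of path joins the two structures? The calculation finds a single imaginary frequency of 532i cm-1. Along the path the bonds change in one stage. Which motion carries the atoms over the saddle? Of the stretching of the two forming and breaking bonds in the imaginary mode, C2-O6 makes up 89%.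

The new bond is the next question. Its end point is O6-C7 at 1.34 Å at the product end of the path. The optimised structure has O6-C7 at 1.51 Å at the transition state. The forecast of 1.84 Å for O6-C7 came out 0.33 Å too long.

And the bond that goes? It starts as C2-O6 at 1.36 Å at the reactant end of the path. The computed geometry then shows C2-O6 at 1.73 Å at the transition state. The forecast of 1.90 Å for C2-O6 came out 0.17 Å too long. Side by side, O6-C7 at the transition state, 1.51 Å, is shorter than C2-O6, 1.73 Å.

Distances alone leave a further question open, and it needs a second measure. For that measure, the charges are IAO charges and the bond orders are of Wiberg's kind, in the IAO basis, at B3LYP-D3(BJ)/def2-SVP. The optimised structure carries O6-C7 with a bond order of 0.77 at the transition state and C2-O6 with a bond order of 0.55. The remaining bonds of the step have C2-C4 with a bond order of 1.39, C4-C7 with a bond order of 1.21 and N8-C7 with a bond order of 1.82. What share of the whole change do the two carbon-oxygen bonds stand at? In the calculation, O6-C7 has made 72% of its change in bond order, and C2-O6 has made 49% of its change in bond order. The two forming and breaking bonds have made 60% of their change in bond order on average. The blind forecast that the transition state would be central does not hold: the transition state is late.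

That leaves the energies, and a convention has to come with them. Here, energies are given in electronic energy at ωB97M-V/def2-TZVP//B3LYP-D3(BJ)/def2-SVP in the gas phase, unless something else is named, and a barrier is counted from the minimum at the reactant end of the path. For the step as a whole, the calculation reports a reaction energy in electronic energy between the minima at the two ends of the path at ωB97M-V/def2-TZVP//B3LYP-D3(BJ)/def2-SVP in the gas phase that comes to -3.1 kcal/mol.

How high is the climb, and how much does the method matter to it? Keeping the structures of the saddle point and of the minima on both sides as B3LYP-D3(BJ)/def2-SVP gave them, the barrier in electronic energy above the minimum at the reactant end of the path in the gas phase is 47.2 kcal/mol at B3LYP-D3(BJ)/def2-SVP, 49.4 kcal/mol at M06-2X/def2-TZVP and 47.0 kcal/mol at ωB97M-V/def2-TZVP. The blind forecast of 38.0 kcal/mol for the barrier in electronic energy above the minimum at the reactant end of the path at ωB97M-V/def2-TZVP//B3LYP-D3(BJ)/def2-SVP in the gas phase came out 9.0 kcal/mol too low.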